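What is the course of the step `Clc1ccccc1/[N:2]=[CH:3]/[C:5]1=[C:6]([CH3:1])CCC1>>Clc1ccccc1[NH:2]/[CH:3]=[C:5]1/CCC[C:6]1=[CH2:1]`, and how high is its barrier? The reactant carries a ring of five carbon atoms. On that ring, C6 bears the methyl carbon C1, and its neighbour C5 bears the imine carbon C3. C3 is doubly bonded to N2, and N2 carries a benzene ring with a chlorine atom on the carbon next to the point of attachment. H1 is one of the three hydrogens of the methyl group on C6. The chain from C1 to N2 runs through C6, C5 and C3. The drawn changes are these: H1-N2 forms and H1-C1 breaks, C1-C6 rises to a double bond and C5-C3 rises to a double bond, C6-C5 drops to a single bond and C3-N2 drops to a single bond. As drawn, from left to right, this step is a [1,5] sigmatropic shift of hydrogen from a methyl group, cis to the imine carbon and facing the lone pair of nitrogen, to the nitrogen of a 1-azadiene, giving a dienamine.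

The forecaster expected a path of one stage, a single smooth transfer of H1 with no intermediate. It reasoned that the transition state would be central in position. The forecaster thought that H1-C1 would change slightly ahead of H1-N2, since nitrogen should take up the hydrogen readily once the carbon bond is stretched. The forecaster reasoned that nitrogen as the receiving atom would lower the barrier somewhat below that of an all-carbon shift, and that the rigid ring holding C1 and N2 near one another would lower it too.

Here the level is B3LYP-D3(BJ)/def2-SVP in the gas phase, energies are told in electronic energy and a barrier is measured from the minimum at the reactant end of the path, save where something else is named. By bond order is meant the Wiberg bond order in the IAO basis, by charge the IAO charge. The bonds to read along the path are H1-N2 and H1-C1. 27% of the way along the stretch of the path in which the bonds change, the electronic energy at B3LYP-D3(BJ)/def2-SVP in the gas phase lies 17.3 kcal/mol above the minimum at the reactant end of the path; H1-N2 measures 1.65 Å (bond order 0.14), H1-C1 measures 1.14 Å (0.76).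

The next thing to locate is the saddle point on the way of H1 from C1 to N2. Where does the transition state lie? The transition state comes at 46% of the stretch of the path in which the bonds change. The blind forecast that the transition state would be central holds: judged by how far the bond changes have come at the transition state, 51% on average (under 40% early, over 60% late), the transition state is central; the per cent of the stretch says where it lies on the way, which is another measure.

How high is the climb to that point? It comes out as a barrier of 30.1 kcal/mol at ωB97M-V/def2-TZVP//B3LYP-D3(BJ)/def2-SVP in the gas phase, in electronic energy, above the minimum at the reactant end of the path. The same climb stands at a barrier of 26.1 kcal/mol at B3LYP-D3(BJ)/def2-SVP in the gas phase, in electronic energy, above the minimum at the reactant end of the path. The blind forecast of 32.0 kcal/mol for the barrier in electronic energy above the minimum at the reactant end of the path at B3LYP-D3(BJ)/def2-SVP in the gas phase proved 5.9 kcal/mol too high.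

In what sequence do H1-C1 and H1-N2 change? H1-C1 is half changed at 45% of the stretch of the path in which the bonds change; H1-N2 is half changed at 47% of that stretch. At the transition state, H1-C1 and H1-N2 are about equally far along. The blind forecast that H1-C1 would change before H1-N2 along the path stays open: the calculation does not settle it. On the number of stages, the forecast that the path would run in one stage holds: the path has a single stage.

The next point of the path again concerns N2, H1 and C1. 98% of the way along the stretch of the path in which the bonds change, the electronic energy at B3LYP-D3(BJ)/def2-SVP in the gas phase lies 8.1 kcal/mol above the minimum at the reactant end of the path; H1-N2 measures 1.02 Å (bond order 0.81), H1-C1 measures 1.92 Å (0.05). From the point at 98% of that stretch the energy has 7.6 kcal/mol yet to fall to the minimum at the product end of the path. The calculation finds a reaction energy of 0.5 kcal/mol at B3LYP-D3(BJ)/def2-SVP in the gas phase, in electronic energy, between the minima at the two ends of the path.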